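Look at the reactant, `N#C[C:10]1=[CH:4][C@@H:3]2[CH2:6][CH2:1][C@H:11]1[C:2](C(F)(F)F)=[C:5]2[N+](=O)[O-]`, and find its two bridgehead carbons, C3 and C11. C3 has as its neighbour C5, which carries the nitro group. C11 has two neighbours with groups on them: C2 with the trifluoromethyl group and C10 with the cyano group. Two methylene carbons, C1 and C6, link the bridgeheads. What becomes of that link? Here is the step: `N#C[C:10]1=[CH:4][C@@H:3]2[CH2:6][CH2:1][C@H:11]1[C:2](C(F)(F)F)=[C:5]2[N+](=O)[O-]>>N#C[c:10]1[cH:11][c:2](C(F)(F)F)[c:5]([N+](=O)[O-])[cH:3][cH:4]1.[CH2:1]=[CH2:6]`.

The step drawn here, read from left to right, is a retro-Diels-Alder loss of an alkene from a bicyclooctadiene to an arene.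

Which bonds go? C3-C6 breaks and C11-C1 breaks, and C1-C6 rises to a double bond. The methylene pair leaves as `C=C`. What stays behind is the arene `N#Cc1ccc([N+](=O)[O-])c(C(F)(F)F)c1`, with the nitro, trifluoromethyl and cyano groups on its ring.

The saddle point and the minima on both sides were optimised at B3LYP-D3(BJ)/def2-SVP, and every other level you meet today is a single point on those geometries. What is open? How high is the barrier at each level? What does the reaction energy come to? And how far does each level's barrier stand from the one at the geometry's own level?

The level is B3LYP-D3(BJ)/def2-SVP in the gas phase and the energies are given in electronic energy, unless something else is named; a barrier is counted from the reactant at its lowest located minimum. The step has a barrier of 30.9 kcal/mol above the reactant at its lowest located minimum, in electronic energy at B3LYP-D3(BJ)/def2-SVP in the gas phase. And at the other levels? The next one gives a barrier of 32.2 kcal/mol above the reactant at its lowest located minimum, in electronic energy at B3LYP/def2-SVP//B3LYP-D3(BJ)/def2-SVP in the gas phase. Then comes a barrier of 34.5 kcal/mol above the reactant at its lowest located minimum, in electronic energy at M06-2X/6-311+G(d,p)//B3LYP-D3(BJ)/def2-SVP in the gas phase. The calculation closes the series with a barrier of 40.2 kcal/mol above the reactant at its lowest located minimum, in electronic energy at ωB97X-D/def2-SVP//B3LYP-D3(BJ)/def2-SVP in the gas phase.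

Now you turn from the saddle point to the two ends of the step. Here you start from a 5.3 kcal/mol reaction energy between the separate, relaxed molecules of the two sides, in electronic energy at B3LYP-D3(BJ)/def2-SVP in the gas phase. Next you have a -2.2 kcal/mol reaction energy between the separate, relaxed molecules of the two sides, in electronic energy at B3LYP/def2-SVP//B3LYP-D3(BJ)/def2-SVP in the gas phase. The third entry is a 7.5 kcal/mol reaction energy between the separate, relaxed molecules of the two sides, in electronic energy at M06-2X/6-311+G(d,p)//B3LYP-D3(BJ)/def2-SVP in the gas phase. The series ends with a 12.7 kcal/mol reaction energy between the separate, relaxed molecules of the two sides, in electronic energy at ωB97X-D/def2-SVP//B3LYP-D3(BJ)/def2-SVP in the gas phase.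

Back to the barriers, then, in the same order of levels. How far apart are they? Take the first single point: going from B3LYP-D3(BJ)/def2-SVP to B3LYP/def2-SVP//B3LYP-D3(BJ)/def2-SVP, in electronic energy in the gas phase, raises the barrier, counted from the reactant at its lowest located minimum, by 1.3 kcal/mol. For the second, going from B3LYP-D3(BJ)/def2-SVP to M06-2X/6-311+G(d,p)//B3LYP-D3(BJ)/def2-SVP, in electronic energy in the gas phase, raises the barrier, counted from the reactant at its lowest located minimum, by 3.6 kcal/mol. And for the third, going from B3LYP-D3(BJ)/def2-SVP to ωB97X-D/def2-SVP//B3LYP-D3(BJ)/def2-SVP, in electronic energy in the gas phase, raises the barrier, counted from the reactant at its lowest located minimum, by 9.3 kcal/mol.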